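On the reacting atoms of `C=C1C(C)=[C:3](C)[O:1][NH:2]1>>C=C1C(C)=[C:3](C)[N@H+:2]1[O-:1]`, C3 carries a methyl group, N2 carries a hydrogen, and O1 stands between the two in the ring. In this step a carbon-nitrogen bond forms and a carbon-oxygen bond breaks; the steps of its class, steps that start from one molecule, taken from two public data sets and computed anew, all share this pattern of bonds between the same elements. Of a structure only the changing bonds, and which of them have an atom in common, decide on membership; 10 non-hydrogen atoms is the largest member's size.

The reactant is one neutral molecule built on a five-membered ring. Going round from N2, the next ring atom is a carbon bearing an exocyclic methylene group, then comes a carbon bearing a second methyl group, and that carbon is joined to C3 by a double bond. C3 closes the ring through O1. The exocyclic double bond and the ring double bond stand on neighbouring carbons. Comparing the two sides of the drawing, C3-O1 breaks and N2-C3 forms. The new ring in the product has four members: N2, C3 and the two carbons between them. N2 now bears C3, the methylene-bearing carbon, its hydrogen and O1, and it has a formal positive charge. O1 stands outside the ring, with a single bond to N2 and a formal negative charge. C3 now bears N2 where it bore O1.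

In this class one molecule passes through the saddle point; level, geometries and harmonic frequencies: B3LYP-D3(BJ)/def2-SVP; an ideal gas, 298.15 K, 1 atm; barriers count from the minimum at the reactant end of the path. To reach a free energy of activation the electronic barrier is corrected for zero-point energy, for thermal enthalpy and, through minus the temperature times its change, for entropy. This step's barrier: 89.7 kcal/mol in electronic energy, 86.2 kcal/mol in free energy; the correction is -3.5 kcal/mol. -0.5 kcal/mol is the entropy term by itself: translation and nearly all rotation of the single molecule carry through to the saddle point unchanged. Four in five of 111 counted steps of the class show a correction from -2.4 kcal/mol to -0.5 kcal/mol, median -1.6 kcal/mol; this step's correction lies under that range. The rule to carry over: electronic barrier less 1.6 kcal/mol gives the barrier in free energy, within 1.1 kcal/mol for at least four in five counted steps. What the median correction gives here, 88.1 kcal/mol, misses the computed 86.2 kcal/mol by 1.9 kcal/mol: outside the margin.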